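In the reaction as drawn, `CCC[C@@H:3]([SiH3:2])[C:9](C)=[O:8]>>CCC/[CH:3]=[C:9](/C)[O:8][SiH3:2]`, C3 carries a propyl group, one hydrogen and the silyl group on Si2, with a defined configuration, and its neighbour C9 carries a methyl group and the carbonyl oxygen O8. The step drawn here, read from left to right, is a 1,3-shift of a silyl group from carbon to oxygen. The reactant `CCC[C@@H:3]([SiH3:2])[C:9](C)=[O:8]` is a ketone with silicon on the carbon next to the carbonyl carbon C9, and Si2 also bears three hydrogens. The product `CCC/[CH:3]=[C:9](/C)[O:8][SiH3:2]` is a silyl enol ether. On the product side Si2-O8 is the new bond, and Si2-C3 is gone. C3-C9 rises to a double bond and C9-O8 drops to a single bond. O8 now joins C9 to Si2, and C3, bearing the propyl group and one hydrogen, is no longer a stereocentre. The double bond is drawn with the propyl group on C3 and the methyl group on C9 trans to each other, which places the propyl group and O8 cis.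

One set of geometries, optimised at B3LYP-D3(BJ)/def2-SVP, serves both levels; the comparison is of electronic energies in the gas phase; each reaction energy is taken between the reactant and the product, each at its lowest located minimum. This step's reaction energy is -6.4 kcal/mol at B3LYP-D3(BJ)/def2-SVP and -7.9 kcal/mol at ωB97M-V/def2-TZVP; that is a shift of -1.5 kcal/mol. Over 203 counted steps of this class, the median shift is -1.8 kcal/mol and eight of ten fall between -2.6 kcal/mol and -0.4 kcal/mol; this step, one of those counted, lies inside that span. For a further step in this class, the reaction energy at ωB97M-V/def2-TZVP is estimated as the one at B3LYP-D3(BJ)/def2-SVP less 1.8 kcal/mol, give or take 1.4 kcal/mol (how far that span reaches from its median); that margin is on the change of level alone. On this step: -6.4 kcal/mol less 1.8 kcal/mol gives -8.2 kcal/mol; the calculation at ωB97M-V/def2-TZVP has -7.9 kcal/mol; the difference, 0.3 kcal/mol, is inside the margin.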